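The bonds to be made and broken in `C[C:2](=[S:4])[O:3][c:6]1ccc(C2CCC2)cc1>>C[C:2]([S:4][c:6]1ccc(C2CCC2)cc1)=[O:3]` are C6-S4, which forms, and C6-O3, which breaks. The step drawn here, read from left to right, is a 1,3 shift of an aryl group from oxygen to sulfur in O-aryl thiono compounds.

What does the reactant hold at its reacting atoms? In `C[C:2](=[S:4])[O:3][c:6]1ccc(C2CCC2)cc1`, a thiono compound, the carbon C2 bears a methyl group, a double bond to S4 and a single bond to O3. O3 links C2 to C6, a carbon of a benzene ring. C6 bears no hydrogen: besides O3 it has just its two ring neighbours.

What else sits on the ring? The ring position para to C6 carries a cyclobutyl group, a saturated four-membered ring of carbon atoms.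

What is new in the product? In `C[C:2](=[O:3])[S:4][c:6]1ccc(C2CCC2)cc1`, a thioester, C6 bears S4 in place of O3. O3-C2 rises to a double bond and C2-S4 drops to a single bond, which leaves O3 bound to C2 alone and makes S4 the link between C2 and C6.

Electronic energies in the gas phase, barriers from the reactant at its lowest located minimum; both levels on geometries from B3LYP-D3(BJ)/def2-SVP. This step's barrier is 42.8 kcal/mol at B3LYP/def2-SVP and 42.3 kcal/mol at B3LYP-D3(BJ)/def2-SVP: it moves by -0.5 kcal/mol. In its class 253 steps are computed alike, median move -0.2 kcal/mol; eight of ten moves range from -0.5 kcal/mol to +0.3 kcal/mol: this step lies at the lower edge of that span. In the median the class hardly moves, by -0.2 kcal/mol: what matters is the allowance; for a next step computed alike expect the barrier at B3LYP-D3(BJ)/def2-SVP within 0.5 kcal/mol of its barrier at B3LYP/def2-SVP plus the class's median: in eight of ten cases or more a counted step stayed within the allowance. By themselves this step's two barriers differ by 0.5 kcal/mol; adding the median gives 42.6 kcal/mol and leaves 0.3 kcal/mol: within the allowance. This step belongs to the 253 steps counted.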